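Three atoms carry this case, and the drawn reaction marks them: `[H]/[O+]=[C-:9]\C(=[NH2+])[N:4]([CH2-])[CH:2](C)C>>C=[N:4]/C(N)=[C:9](/O)[CH:2](C)C`. C2 is the central carbon of an isopropyl group: it holds two methyl groups and one hydrogen, and in the reactant its remaining bond runs to N4. N4 bears, besides C2, a methylene carbon with a formal negative charge, and its third bond goes to the carbon that links it to C9. That linking carbon also carries a doubly bonded nitrogen with a formal positive charge. C9 has a formal negative charge and is doubly bonded to an oxygen that bears a hydrogen and a formal positive charge. The product carries no formal charges: the methylene carbon is doubly bonded to N4, the linking carbon holds an amino group and a double bond to C9, and C9 holds the hydroxyl group and C2. In the drawn change, C2-C9 forms and C2-N4 breaks, and the isopropyl group passes from N4 to C9.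

The saddle point of this step and the minima on both sides were optimised at B3LYP-D3(BJ)/def2-SVP in gas phase. The levels M06-2X/def2-TZVP and ωB97M-V/def2-TZVP then enter as single points on those geometries. How high is the barrier at each of the three levels? What reaction energy does each assign? And how far does each single point stand from the geometry's own level?

For what follows, barriers are counted from the minimum at the reactant end of the path; unless something else is named they are given in electronic energy, in the gas phase, at B3LYP-D3(BJ)/def2-SVP. The transfer of C2 from N4 to C9 comes out with a barrier of 36.6 kcal/mol in electronic energy above the minimum at the reactant end of the path at B3LYP-D3(BJ)/def2-SVP in the gas phase. The first single point yields a barrier of 42.2 kcal/mol in electronic energy above the minimum at the reactant end of the path at M06-2X/def2-TZVP//B3LYP-D3(BJ)/def2-SVP in the gas phase. The second single point yields a barrier of 40.9 kcal/mol in electronic energy above the minimum at the reactant end of the path at ωB97M-V/def2-TZVP//B3LYP-D3(BJ)/def2-SVP in the gas phase.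

Now the two ends of the path. Between reactant and product the calculation finds a -63.4 kcal/mol reaction energy in electronic energy between the minima at the two ends of the path at B3LYP-D3(BJ)/def2-SVP in the gas phase. The first single point yields a -63.8 kcal/mol reaction energy in electronic energy between the minima at the two ends of the path at M06-2X/def2-TZVP//B3LYP-D3(BJ)/def2-SVP in the gas phase. The second gives a -64.2 kcal/mol reaction energy in electronic energy between the minima at the two ends of the path at ωB97M-V/def2-TZVP//B3LYP-D3(BJ)/def2-SVP in the gas phase.

What remains is the barrier set against the geometry's own level. In electronic energy in the gas phase, the change from B3LYP-D3(BJ)/def2-SVP to M06-2X/def2-TZVP//B3LYP-D3(BJ)/def2-SVP raises the barrier, counted from the minimum at the reactant end of the path, by 5.6 kcal/mol. Likewise, in electronic energy in the gas phase, the change from B3LYP-D3(BJ)/def2-SVP to ωB97M-V/def2-TZVP//B3LYP-D3(BJ)/def2-SVP raises the barrier, counted from the minimum at the reactant end of the path, by 4.3 kcal/mol.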